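`C/[C:9](O)=[C:8](\C)C[NH:3][CH:4]=O`

What has to happen to C9-C4, N3-C8, N3-C4 and C9-C8 in this step? You read that from the drawing: `C/[C:9](O)=[C:8](\C)C[NH:3][CH:4]=O>>C[C@:9](O)([CH:4]=O)[C@:8]1(C)C[NH:3]1`. In this step a carbon-carbon bond forms, a carbon-nitrogen bond forms, a carbon-nitrogen bond breaks and a carbon-carbon double bond becomes a single bond; the steps of its class, steps that start from one molecule, taken from two public data sets and computed anew, all share this pattern of bonds between the same elements. In the steps of one class the same bonds change and the same ones share an atom; the members have at most 10 non-hydrogen atoms. Take the reactant. It is an open chain, an enol with a formamide group at its far end. C9 carries a hydroxyl group and a methyl group and is double-bonded to C8. C8 carries a methyl group and a methylene group, and that methylene carbon is bonded to N3. N3 carries one hydrogen and the formyl carbon C4, which bears one hydrogen and a doubly bonded oxygen. What do you have to make? C9-C4 forms, and N3-C8 forms. What do you have to break? N3-C4 breaks, and C9-C8 drops to a single bond. At the saddle point the reacting atoms C9, C4, N3 and C8 form a ring of four atoms. And the product? What is new in it is a three-membered ring of C8, the methylene carbon and N3, an aziridine. N3 now bears its hydrogen and the two ring carbons. C8 bears the methyl group and C9 outside that ring, and C9 bears the hydroxyl group, the methyl group and the formyl group through C4. Both barriers are electronic energies in the gas phase, counted from the minimum at the reactant end of the path, on geometries from B3LYP-D3(BJ)/def2-SVP. This step's barrier is 65.9 kcal/mol at B3LYP-D3(BJ)/def2-SVP and 64.9 kcal/mol at ωB97M-V/def2-TZVP: it moves by -1.0 kcal/mol. That move has a median of -1.7 kcal/mol in its class (182 steps computed alike) and runs from -3.8 kcal/mol to +2.4 kcal/mol in eight of ten: this step lies inside that span. The class moves by -1.7 kcal/mol in the median, by less than its allowance; on a single step the median may help or not; what carries over to a next step computed alike is the barrier at B3LYP-D3(BJ)/def2-SVP plus the class's median, with an allowance of 4.1 kcal/mol, as an estimate of the barrier at ωB97M-V/def2-TZVP: in the class itself that held for eight of ten or more of the steps. If nothing is added, this step's barrier at B3LYP-D3(BJ)/def2-SVP is 1.0 kcal/mol off the one at ωB97M-V/def2-TZVP; adding the median gives 64.2 kcal/mol and leaves 0.7 kcal/mol: within the allowance. This step belongs to the 182 steps counted.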